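`CC(=O)[N-:9][N+:5](C)=[CH2:3].CC[C:2]#[CH:6]`

Notes to self on this cycloaddition, bonds to begin with. C3-C2 forms and N9-C6 forms. C3-N5, drawn double in the ylide, drops to a single bond, and C2-C6, the triple bond of the alkyne, ends up drawn as a double bond in the ring.

The two partners are `CC(=O)[N-:9][N+:5](C)=[CH2:3]` and `CC[C:2]#[CH:6]`. In the dipole, C3 is a methylene end, N5 carries a methyl group and the formal positive charge, and N9 carries the acetyl group and the formal negative charge. In the alkyne, C2 bears the ethyl group and C6 is the terminal carbon with its hydrogen. The product `CC[C:2]1=[CH:6][N:9](C(C)=O)[N:5](C)[CH2:3]1` is a five-membered ring made of C2, C6, N9, N5 and C3. The ethyl-bearing carbon is joined to the methylene carbon, and the terminal carbon is joined to the acylated nitrogen.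

All stationary points, meaning the saddle point and the minima on both sides, were optimised at B3LYP-D3(BJ)/def2-SVP, and every other level named below is a single point on those geometries. Questions to keep open while reading on: how high is the barrier at the level of the optimisation? What do the other three levels give for it? How far does each number stand from the optimisation level's own?

Convention, said once: energies are given in electronic energy at B3LYP-D3(BJ)/def2-SVP in the gas phase, unless something else is named, and a barrier is counted from the separated molecules.

For the approach of the two molecules the optimisation level yields a barrier of 9.1 kcal/mol in electronic energy above the separated molecules at B3LYP-D3(BJ)/def2-SVP in the gas phase. Second in the list stands a barrier of 16.1 kcal/mol in electronic energy above the separated molecules at B3LYP/6-31G(d)//B3LYP-D3(BJ)/def2-SVP in the gas phase. Next in the list comes a barrier of 8.2 kcal/mol in electronic energy above the separated molecules at PBE0-D3(BJ)/def2-SVP//B3LYP-D3(BJ)/def2-SVP in the gas phase. The fourth entry is a barrier of 11.0 kcal/mol in electronic energy above the separated molecules at PBE0-D3(BJ)/def2-TZVP//B3LYP-D3(BJ)/def2-SVP in the gas phase.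

Reaction energies, same order of levels. The ring closure comes with a reaction energy of -64.2 kcal/mol in electronic energy between the separate, relaxed molecules of the two sides at B3LYP-D3(BJ)/def2-SVP in the gas phase. Then there is a reaction energy of -56.6 kcal/mol in electronic energy between the separate, relaxed molecules of the two sides at B3LYP/6-31G(d)//B3LYP-D3(BJ)/def2-SVP in the gas phase. After that I have a reaction energy of -73.6 kcal/mol in electronic energy between the separate, relaxed molecules of the two sides at PBE0-D3(BJ)/def2-SVP//B3LYP-D3(BJ)/def2-SVP in the gas phase. The list ends with a reaction energy of -66.6 kcal/mol in electronic energy between the separate, relaxed molecules of the two sides at PBE0-D3(BJ)/def2-TZVP//B3LYP-D3(BJ)/def2-SVP in the gas phase.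

Now the shifts of the barrier against the optimisation level, same order again. Going from B3LYP-D3(BJ)/def2-SVP to B3LYP/6-31G(d)//B3LYP-D3(BJ)/def2-SVP, in electronic energy in the gas phase, raises the barrier, counted from the separated molecules, by 6.9 kcal/mol. Going from B3LYP-D3(BJ)/def2-SVP to PBE0-D3(BJ)/def2-SVP//B3LYP-D3(BJ)/def2-SVP, in electronic energy in the gas phase, moves the barrier, counted from the separated molecules, by 1.0 kcal/mol, which counts as about the same. Going from B3LYP-D3(BJ)/def2-SVP to PBE0-D3(BJ)/def2-TZVP//B3LYP-D3(BJ)/def2-SVP, in electronic energy in the gas phase, raises the barrier, counted from the separated molecules, by 1.8 kcal/mol. Outside that comparison, ωB97M-V/def2-TZVP, which benchmarks usually find more accurate, gives this step a barrier of 14.2 kcal/mol and a reaction energy of -62.5 kcal/mol on the same geometries.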